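Here is the drawn structure, to be read from the far end: `CC(C)c1csc(/C=C/c2cc[cH:3][c:2]([NH:4][C:1](=[O:5])[C@@H:6](O)c3ccccc3C(O)=[O:7])c2)n1`. Both energies and geometries come from a neural network potential named OrbMol v2. An isopropyl group sits on a thiazole ring, and an alkene link runs from that ring to a benzene ring. On this benzene ring, C2 carries N4, which holds H4 and the carbonyl carbon C1. C1 bears O5 and continues to C6, a stereocentre with a hydroxyl group and a second benzene ring. That ring has a carboxylic acid on the ring carbon beside the attachment point, and O7 belongs to this acid. The step is a rotation about the bond from carbon to nitrogen in an N-aryl amide. The nitrogen end of the moving bond carries C2 and H4, and the carbon end carries O5 and C6.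

What does the drawing leave open? Which neighbour of N4 faces O5 at each end of the path? Which way do C2 and H4 go at the top? Does C1-N4 stretch there, and does N4 stay in one plane? Does H4 stay near O7? What does the benzene ring on N4 do? How high is the top, and where does the finish lie?

Now the shape. The side of O5 is held by C2 at the outset and by H4 at the finish. The dihedral angle O5-C1-N4-H4 runs from about 175° at the outset to 98° at the top and to about 0° at the finish. The torsion O5-C1-N4-C2 goes from about 0° at the outset to -123° at the top and to about 180° at the finish. At the top C2 and H4 straddle the carbonyl plane and lean away from O5. At the top C1-N4 is 1.42 Å; it is 1.35 Å at the outset and 1.35 Å at the finish. C1-O5 comes to 1.20 Å at the top, against 1.22 Å at the outset and 1.22 Å at the finish. At the top C1-C6 reads 1.54 Å; it is 1.54 Å at the outset and 1.53 Å at the finish. The total of the bond angles around N4 is 360° at the outset, about 345° at the top and 360° at the finish. Just one of the two paths over the top was calculated. H4···O7 is 1.9 Å at the outset, 2.5 Å at the top and 5.2 Å at the finish. The potential was built to copy ωB97M-V in def2-TZVPD. A turn about C2-N4 comes with the motion: at the outset the tilt about C2-N4, counted from flat, is about 5°, at the top about 35°, at the finish about 85°.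

On to the energies. Gas-phase electronic energy is meant, measured from the first minimum, unless said otherwise. The climb costs a barrier of 16.9 kcal/mol in electronic energy, and the same step carries a barrier of 16.9 kcal/mol in free energy at 298 K, low modes treated after Grimme. The barrier rests on a single starting conformer. Counted from the start, the final form is 4.1 kcal/mol higher in electronic energy. In free energy at 298 K the end lies at 4.7 kcal/mol against the start. The finish faces a return barrier of 12.8 kcal/mol in electronic energy.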